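Let us start with what stands on the board. On the left we have `C[Si](C)(C)O/[CH:1]=[CH:2]/[CH:5]=[CH2:7]`, with a trimethylsilyloxy group on C1 and a chain of four carbons running from C1 through C2 and C5 to C7, which is a methylene end. Its partner is `N#C[C:4]#[CH:6]`, with the cyano group on C4 and a hydrogen on C6. On the right we have `C[Si](C)(C)O[C@H:1]1[CH:2]=[CH:5][CH2:7][C:4](C#N)=[CH:6]1`, a ring of six carbons, with the silyloxy oxygen still on C1 and the cyano group still on C4.

Two bonds form, C7-C4 and C1-C6. C5-C2 rises to a double bond, C2-C1 drops to a single bond, and C7-C5 drops to a single bond. The link C4-C6 is triple on the left and double on the right. In the product, C1 is a stereocentre as drawn.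

As drawn, from left to right, this step is a Diels-Alder reaction with an alkyne as the dienophile.

We want the height of the saddle point between these two ends. How high is it, and how far does the figure move when we change the kind of energy or the method, with the structures held fixed?

For a start, here the level is ωB97M-V/def2-TZVP//B3LYP-D3(BJ)/def2-SVP in the gas phase, energies are told in electronic energy and a barrier is measured from the separated molecules, save where something else is named. The calculation places the saddle point at a barrier of 18.4 kcal/mol at ωB97M-V/def2-TZVP//B3LYP-D3(BJ)/def2-SVP in the gas phase, in electronic energy, above the separated molecules.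

Now we walk through the kinds of energy, one at a time, for this one saddle point. Zero-point energy is the energy of vibration that every molecule retains in its lowest vibrational state. With that term included, our entry becomes a barrier of 19.5 kcal/mol at ωB97M-V/def2-TZVP//B3LYP-D3(BJ)/def2-SVP in the gas phase, in electronic energy with zero-point energy, above the separated molecules. We turn to enthalpy and write a barrier of 18.6 kcal/mol at ωB97M-V/def2-TZVP//B3LYP-D3(BJ)/def2-SVP in the gas phase, in enthalpy, above the separated molecules. For free energy with harmonic vibrations, the entry is a barrier of 31.2 kcal/mol at ωB97M-V/def2-TZVP//B3LYP-D3(BJ)/def2-SVP in the gas phase, in free energy (harmonic, 1 atm), above the separated molecules. Handling the low modes after Grimme, we write a barrier of 31.6 kcal/mol at ωB97M-V/def2-TZVP//B3LYP-D3(BJ)/def2-SVP in the gas phase, in free energy (low modes after Grimme, 1 atm), above the separated molecules.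

The next switch on our list is the standard state. The harmonic free energy then comes to a barrier of 29.3 kcal/mol at ωB97M-V/def2-TZVP//B3LYP-D3(BJ)/def2-SVP in the gas phase, in free energy (harmonic, 1 M), above the separated molecules. With the low modes after Grimme as well, the figure on the board is a barrier of 29.7 kcal/mol at ωB97M-V/def2-TZVP//B3LYP-D3(BJ)/def2-SVP in the gas phase, in free energy (low modes after Grimme, 1 M), above the separated molecules.

Now we keep the geometries and change the method. The barrier in electronic energy above the separated molecules in the gas phase, always with the saddle point and the minima on both sides as optimised at B3LYP-D3(BJ)/def2-SVP, comes to 12.8 kcal/mol at B3LYP-D3(BJ)/def2-SVP, 16.6 kcal/mol at M06-2X/6-311+G(d,p), 17.9 kcal/mol at M06-2X/def2-TZVP, 12.7 kcal/mol at PBE0-D3(BJ)/def2-TZVP and 18.4 kcal/mol at ωB97M-V/def2-TZVP.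

Let us take the shifts against the geometry's own level one by one. With B3LYP-D3(BJ)/def2-SVP as the reference, M06-2X/6-311+G(d,p)//B3LYP-D3(BJ)/def2-SVP gives a barrier, counted from the separated molecules, that is 3.8 kcal/mol higher, in electronic energy in the gas phase. Next on the board, with B3LYP-D3(BJ)/def2-SVP as the reference, M06-2X/def2-TZVP//B3LYP-D3(BJ)/def2-SVP gives a barrier, counted from the separated molecules, that is 5.1 kcal/mol higher, in electronic energy in the gas phase. Our remaining comparison is this: with B3LYP-D3(BJ)/def2-SVP as the reference, PBE0-D3(BJ)/def2-TZVP//B3LYP-D3(BJ)/def2-SVP moves the barrier, counted from the separated molecules, by no more than 0.1 kcal/mol, in electronic energy in the gas phase: the two values count as about the same.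

And where does the step lead? The step shows a reaction energy of -61.2 kcal/mol at B3LYP-D3(BJ)/def2-SVP in the gas phase, in electronic energy, between the minima at the two ends of the path. It has a reaction energy of -63.9 kcal/mol at ωB97M-V/def2-TZVP//B3LYP-D3(BJ)/def2-SVP in the gas phase, in electronic energy, between the minima at the two ends of the path.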